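Which groups sit on the reacting atoms in `O=[CH:3][OH:8].[H]/[N:7]=[C:4](/C)O>>O=[C:3]=[O:8].C[CH:4](O)[NH2:7]`? In formic acid, C3 carries H3 and a doubly bonded oxygen as well as O8, and O8 carries H8. In acetimidic acid, C4 carries a methyl group and a hydroxyl group, and N7, doubly bonded to C4, carries one hydrogen of its own.

A carbon-hydrogen bond forms, a hydrogen-nitrogen bond forms, a carbon-hydrogen bond breaks, a hydrogen-oxygen bond breaks, a carbon-oxygen single bond becomes a double bond and a carbon-nitrogen double bond becomes a single bond: this pattern the step shares with the other members of its class, steps that start from two molecules, all from a public data set, all recomputed alike. Membership goes by the changing bonds and by which of them share an atom, not by what else the molecules bear; the largest member has 8 non-hydrogen atoms.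

Where do the hydrogens come from, and where do they go? Both hydrogens that move come from formic acid, and both land on the carbon-nitrogen double bond of its partner, one on each end. H3 passes from carbon to carbon: C3-H3 breaks and C4-H3 forms. H8 passes from oxygen to nitrogen: O8-H8 breaks and N7-H8 forms.

What happens to the bonds between the heavy atoms? C3-O8 rises to a double bond, and C4-N7 drops to a single bond.

How are the reacting atoms linked at the saddle point? There they form a ring of six atoms, running C3, H3, C4, N7, H8, O8.

What comes out? One product is carbon dioxide, with C3 now bearing two doubly bonded oxygens and no hydrogen. The other is an amino alcohol, whose C4 now bears the former H3 and whose N7, an amino nitrogen, bears the former H8 beside its own hydrogen.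

On geometries from B3LYP-D3(BJ)/def2-SVP throughout: electronic energies in the gas phase, with barriers from the separated molecules. This step's barrier is 28.4 kcal/mol at M06-2X/def2-TZVP and 27.7 kcal/mol at ωB97M-V/def2-TZVP: it moves by -0.7 kcal/mol. Of its class 31 steps are computed alike: for them that move has a median of 0.0 kcal/mol, and eight of ten lie between -1.0 kcal/mol and +0.5 kcal/mol: this step lies inside that span. In the median the class hardly moves, by 0.0 kcal/mol: what matters is the allowance; the barrier at ωB97M-V/def2-TZVP of a next step computed alike is estimated by its barrier at M06-2X/def2-TZVP with the class's median added, give or take 1.0 kcal/mol: the sum lay that near in eight of ten or more of the steps counted. If nothing is added, this step's barrier at M06-2X/def2-TZVP is 0.7 kcal/mol off the one at ωB97M-V/def2-TZVP; adding the median gives 28.4 kcal/mol and leaves 0.7 kcal/mol: within the allowance. This step is one of the 31 steps counted.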